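Student: When these two molecules meet, which bonds change, and how high is the barrier on the way to the ring?

Tutor: Let us begin with the drawing: `C[C:1]#[N+:8][CH2-:9].C/[N:3]=[CH:7]/CCC#N>>C[C:1]1=[N:8][CH2:9][N:3](C)[C@H:7]1CCC#N`. In `C[C:1]#[N+:8][CH2-:9]`, C1 carries a methyl group and shares a triple bond with N8. N8 bears the positive formal charge, and next to it stands C9, a methylene end with the negative formal charge. In `C/[N:3]=[CH:7]/CCC#N`, N3 carries a methyl group and shares a double bond with C7. C7 carries one hydrogen and a chain of two methylene groups that ends in the cyano group. The cyano group is drawn alike on both sides of the arrow.

The step drawn here, read from left to right, is a 1,3-dipolar cycloaddition of a nitrile ylide to an imine.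

The product, `C[C:1]1=[N:8][CH2:9][N:3](C)[C@H:7]1CCC#N`, holds a five-membered ring. Read the labels across the arrow: C1 joins C7, and C9 joins N3. So two bonds form, C1-C7 and C9-N3, while C1-N8 drops to a double bond and C7-N3 drops to a single bond. The methyl groups stay on C1 and N3, and the chain stays on C7, so all three groups end up on the ring.

The drawing leaves some matters open: where the saddle point comes, how high it stands, and how the two new bonds share the work. For the energies ahead, the level is B3LYP-D3(BJ)/def2-SVP in the gas phase and the energies are given in electronic energy, unless something else is named; a barrier is counted from the complex of the two partners. By bond order is meant the Wiberg bond order in the IAO basis.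

Where does the transition state lie? The transition state comes at 46% of the stretch of the path in which the bonds change. The bonds to look at there are C1-C7 and C9-N3: at 46% of the stretch of the path in which the bonds change the electronic energy at B3LYP-D3(BJ)/def2-SVP in the gas phase is 10.6 kcal/mol above the complex of the two partners, with C1-C7 at 2.30 Å (bond order 0.28), C9-N3 at 2.41 Å (0.22). The two forming bonds have made 25% of their change in bond order at the transition state, on average: by that measure (under 40% early, over 60% late) it is early; where it lies on the way, in per cent of the stretch, is another measure.

The climb comes out as a barrier of 10.6 kcal/mol in electronic energy above the complex of the two partners at B3LYP-D3(BJ)/def2-SVP in the gas phase. Right beside it stands a barrier of 11.3 kcal/mol in electronic energy above the complex of the two partners at ωB97M-V/def2-TZVP//B3LYP-D3(BJ)/def2-SVP in the gas phase.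

Do C1-C7 and C9-N3 change together, or one after the other? Along the path C1-C7 and C9-N3 change together. C1-C7 reaches half of its change at 60% of the stretch of the path in which the bonds change, and C9-N3 reaches half of its change at 64% of that stretch. The path runs in one stage.

Then look once more at C1-C7 and C9-N3: at 74% of the stretch of the path in which the bonds change the electronic energy at B3LYP-D3(BJ)/def2-SVP in the gas phase is 4.6 kcal/mol below the complex of the two partners, with C1-C7 at 1.97 Å (bond order 0.69), C9-N3 at 1.98 Å (0.67). The point at 74% of that stretch is not the path's end: its energy stands 50.2 kcal/mol above the minimum at the product end of the path. The step carries a -54.8 kcal/mol reaction energy in electronic energy between the minima at the two ends of the path at B3LYP-D3(BJ)/def2-SVP in the gas phase. With the geometries unchanged, a better level, ωB97M-V/def2-TZVP, gives this step a reaction energy of -62.3 kcal/mol.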